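What can be read off the drawings before any energy is asked for? In `CC/[CH:9]=[N+:7](/C)[O-:3]` the carbon C9 carries an ethyl group, N7 carries a methyl group and a formal positive charge, and O3 carries the formal negative charge. In `FC(F)(F)[C:4]#[CH:5]` the trifluoromethyl group sits on C4, while C5 bears only a hydrogen. C9-C5 forms and O3-C4 forms, giving the ring of `CC[C@@H:9]1[N:7](C)[O:3][C:4](C(F)(F)F)=[CH:5]1`. At the saddle point the reacting atoms make a ring of five.

How high should the climb be? The forecaster reasoned that the trifluoromethyl group makes the alkyne electron-poor and would bring the frontier orbitals of the two partners closer. It reasoned also that the alkyne would have to bend on the way up, and it expected the ethyl group on C9 to add only slightly to the cost. For the reaction energy the forecaster argued that two pi bonds would be traded for two sigma bonds, and it expected an alkyne to release more than an alkene would.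

Which number is meant by "the barrier"? A convention has to be fixed: unless something else is named, an energy here is an electronic energy at ωB97M-V/def2-TZVP on geometries from B3LYP-D3(BJ)/def2-SVP in the gas phase, and a barrier is counted from the separated molecules. On that convention the saddle point stands at a 9.2 kcal/mol barrier in electronic energy above the separated molecules at ωB97M-V/def2-TZVP//B3LYP-D3(BJ)/def2-SVP in the gas phase. On the height of the climb: the blind forecast of 14.0 kcal/mol for the barrier in electronic energy above the separated molecules at ωB97M-V/def2-TZVP//B3LYP-D3(BJ)/def2-SVP in the gas phase came out 4.8 kcal/mol too high. The ring closure ends with a reaction energy in electronic energy between the separate, relaxed molecules of the two sides at ωB97M-V/def2-TZVP//B3LYP-D3(BJ)/def2-SVP in the gas phase that comes to -54.1 kcal/mol. The blind forecast of -42.0 kcal/mol for the reaction energy in electronic energy between the separate, relaxed molecules of the two sides at ωB97M-V/def2-TZVP//B3LYP-D3(BJ)/def2-SVP in the gas phase came out 12.1 kcal/mol too high.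

What does the kind of energy do to this number? Zero-point energy is the vibrational energy that a molecule keeps even in its lowest state. With it included, going from electronic energy to electronic energy with zero-point energy at B3LYP-D3(BJ)/def2-SVP in the gas phase moves the barrier, counted from the separated molecules, by 0.9 kcal/mol, which counts as about the same. For the enthalpy, going from electronic energy to enthalpy at B3LYP-D3(BJ)/def2-SVP in the gas phase moves the barrier, counted from the separated molecules, by 0.5 kcal/mol, which counts as about the same. Then comes the free energy, where the calculation finds a 21.8 kcal/mol barrier in free energy (harmonic, 1 atm) above the separated molecules at ωB97M-V/def2-TZVP//B3LYP-D3(BJ)/def2-SVP in the gas phase. What if the low modes are treated differently? That treatment yields a 22.8 kcal/mol barrier in free energy (low modes after Grimme, 1 atm) above the separated molecules at ωB97M-V/def2-TZVP//B3LYP-D3(BJ)/def2-SVP in the gas phase. And at the other standard state? The result is a 20.9 kcal/mol barrier in free energy (low modes after Grimme, 1 M) above the separated molecules at ωB97M-V/def2-TZVP//B3LYP-D3(BJ)/def2-SVP in the gas phase.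

From where is the count taken? The two partners can first form a complex, and from there the optimised structures give a 13.3 kcal/mol barrier in electronic energy above the complex of the two partners at ωB97M-V/def2-TZVP//B3LYP-D3(BJ)/def2-SVP in the gas phase. In free energy the same starting point gives a 15.2 kcal/mol barrier in free energy (harmonic, 1 atm) above the complex of the two partners at ωB97M-V/def2-TZVP//B3LYP-D3(BJ)/def2-SVP in the gas phase. How far apart do the two zeros lie on the geometry level itself? There, counted from the complex of the two partners the barrier in electronic energy at B3LYP-D3(BJ)/def2-SVP in the gas phase is 6.4 kcal/mol higher than counted from the separated molecules. One caution: in a basis of this size each partner borrows the other's basis functions once the two are close, which lowers the complex and the transition state by a few kcal/mol against the separated molecules (basis-set superposition).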